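The step is drawn as `CC[n:2]1[n:7][c:3](-c2ccoc2)[o:1][c:6]1=O>>CC[N-:2][N+:7]#[C:3]c1ccoc1.O=[C:6]=[O:1]`. The step drawn here, read from left to right, is a loss of carbon dioxide from a 1,3,4-oxadiazol-2(3H)-one to a nitrile imine. An ethyl group sits on N2 and a furan ring sits on C3, attached through a beta carbon of the furan. Both atoms belong to a five-membered ring made up of O1, C3, N7, N2 and C6. C6 carries a carbonyl oxygen outside the ring and is bonded to N2 and O1. C3 is bonded to O1 and doubly to N7, and N7 bears no substituent. Two ring bonds break: C3-O1 and N2-C6. The ring opens, and C6 leaves with O1 and the carbonyl oxygen as carbon dioxide, `O=[C:6]=[O:1]`, in which C6-O1 is a double bond. The other product is the open chain `CC[N-:2][N+:7]#[C:3]c1ccoc1`, with a new triple bond C3-N7. N7 now bears a formal positive charge, and N2, still carrying the ethyl group, a formal negative charge. Geometries from B3LYP-D3(BJ)/def2-SVP; on them electronic energies in the gas phase, barriers from the reactant at its lowest located minimum. At M06-2X/def2-TZVP this step's barrier is 58.6 kcal/mol, at ωB97M-V/def2-TZVP 59.5 kcal/mol: a move by +0.9 kcal/mol. In its class 111 steps are computed alike, median move +0.9 kcal/mol; eight of ten moves range from +0.5 kcal/mol to +1.5 kcal/mol: this step lies inside that span. For a next step of this class computed alike: add the class's median to the barrier at M06-2X/def2-TZVP and allow for 0.6 kcal/mol: in eight of ten or more of these steps the sum lay that near the barrier at ωB97M-V/def2-TZVP. For this step the sum of 58.6 kcal/mol and the median is 59.5 kcal/mol; the barrier at ωB97M-V/def2-TZVP is 59.5 kcal/mol, 0.0 kcal/mol away, within the allowance; without the median the distance is 0.9 kcal/mol. This step belongs to the 111 steps counted.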